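The bonds to be made, and the double bonds that end as single bonds, can be read straight off the drawing: `CC[CH:3]=[C:6]=O.ClC=[C:5]=[O:4]>>CC[C@H:3]1[C:6](=O)[O:4]/[C:5]1=C/Cl`. As drawn, from left to right, this step is a [2+2] cycloaddition of two ketenes to a 4-alkylidene beta-lactone (the diketene type).

Two bonds form, C3-C5 and C6-O4. C3-C6 drops to a single bond, and C5-O4 drops to a single bond. No atom leaves, and every atom of the two starting molecules stands in the one product.

Take the partners one at a time, as a chemist reads them on the page. The left-hand molecule, `CC[CH:3]=[C:6]=O`, is a ketene with an ethyl group: C3 carries that ethyl group and one hydrogen and is double-bonded to C6, and C6 is double-bonded in turn to an oxygen that has no label. The right-hand molecule, `[O:4]=[C:5]=CCl`, is a ketene with a chlorine: a carbon bearing the chlorine and one hydrogen is double-bonded to C5, and C5 is double-bonded in turn to O4.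

From the ethyl ketene, the reacting pair is C3 and C6, and the oxygen on C6 stays out of the bond changes. From the chlorine ketene, the reacting pair is C5 and O4, and the carbon with the chlorine stays out of them.

What is new in `CC[C@H:3]1[C:6](=O)[O:4]/[C:5]1=C/Cl` is a four-membered ring of three carbons and one oxygen, running C3, C5, O4, C6 and back to C3. C3 now bears the ethyl group and its hydrogen, and it is a stereocentre as drawn. C6 is a carbonyl carbon in the ring, with its oxygen outside the ring. C5 bears, outside the ring, a carbon-carbon double bond to the carbon with the chlorine, drawn with a defined geometry.

Both barriers count from the separated molecules, at B3LYP-D3(BJ)/def2-SVP, with geometries and harmonic frequencies of that level, as ideal gases at 298.15 K and 1 atm each; in this class two molecules meet at the saddle point. A Gibbs free energy of activation adds to the electronic barrier the changes in zero-point energy, thermal enthalpy and, times minus the temperature, entropy. A correction of +14.4 kcal/mol leads from 11.9 kcal/mol in electronic energy to 26.3 kcal/mol in free energy. The entropy term alone comes to +13.5 kcal/mol: at the saddle point two molecules move as one unit, and free motion has turned into vibration. Over 272 counted reactions of the class: a median of +14.0 kcal/mol, +13.1 kcal/mol to +14.9 kcal/mol for four in five; here it lies inside that range. Among these reactions a correction of +14.0 kcal/mol brought the electronic barrier to the one in free energy, within a margin of 0.9 kcal/mol, in at least four cases in five. Here: 25.9 kcal/mol by the sum, 26.3 kcal/mol by the calculation: 0.4 kcal/mol apart, inside the margin.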